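On the board we have `O=C(c1ccc2[c:4]([C:9](=[O:7])[O-:10])[n:1][o:3][c:6]2c1)C(F)(F)F>>[O:7]=[C:9]=[O:10].O=C(c1ccc([C:4]#[N:1])[c:6]([O-:3])c1)C(F)(F)F`. Let us begin with the atoms around the reacting centres. C4 is a ring carbon that bears the carboxylate group, whose carbon is C9, with O7 and O10 on it. C4 is also bonded to N1, N1 to O3, and O3 to C6. The reactant has a five-membered ring fused to a benzene ring. On that benzene ring stands a ketone carrying a trifluoromethyl group, and one ring carbon separates C6 from the ring carbon that bears it.

As drawn, from left to right, this step is a Kemp decarboxylation, in which a 1,2-benzisoxazole-3-carboxylate loses carbon dioxide as the N-O bond breaks, drawn as one step.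

Reading the two sides against each other, we see two bonds break, C9-C4 and N1-O3, and no new bond between separate atoms is drawn. C9 leaves with O7 and O10 as carbon dioxide, and C9-O10 goes from a single to a double bond. C4-N1 ends as the triple bond of a cyano group, and O3 ends on C6 as a negatively charged oxygen. That leaves us with some open questions. How long are the two breaking bonds at the transition state? How far has each come? Where does the negative charge stand by then?

We start from a C9-C4 distance of 1.53 Å at the reactant end of the path and an N1-O3 distance of 1.40 Å. The calculation locates a saddle point with a single imaginary frequency of 412i cm-1, and the optimised structure has lengths of 1.81 Å for C9-C4 and 2.08 Å for N1-O3 at the transition state.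

To judge progress we need a measure. The bond orders are of Wiberg's kind, in the IAO basis and the charges are IAO charges, at B3LYP-D3(BJ)/ma-def2-SVP (with p functions on hydrogen). With that measure, the saddle point has C9-C4 with a bond order of 0.50 at the transition state and N1-O3 with a bond order of 0.38. C9-C4 has made 45% of its change in bond order, and N1-O3 has made 66% of its change in bond order. N1-O3 is further along than C9-C4 at the transition state. This is a central transition state, and the path runs in one stage.

Now the charge on the oxygen that ends up negative. For this atom the calculation has O3 going from O3 with a charge of -0.19 e at the reactant end of the path to O3 with a charge of -0.50 e at the transition state.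

How high is the climb to this saddle point? What follows is free energy (low modes after Grimme, 1 atm) at ωB97M-V/def2-TZVP on geometries from B3LYP-D3(BJ)/ma-def2-SVP (with p functions on hydrogen) in a conductor-like polarizable continuum model of acetonitrile, with each barrier counted from the reactant at its lowest located minimum, wherever nothing else is named; the geometries were optimised in that medium too. The calculation gives a barrier that comes to 24.2 kcal/mol in free energy (low modes after Grimme, 1 atm) above the reactant at its lowest located minimum at ωB97M-V/def2-TZVP//B3LYP-D3(BJ)/ma-def2-SVP (with p functions on hydrogen) in a conductor-like polarizable continuum model of acetonitrile.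

And where does the step end, once carbon dioxide and the cyano compound stand apart? It closes with a -38.9 kcal/mol reaction energy in free energy (low modes after Grimme, 1 atm) between the separate, relaxed molecules of the two sides at ωB97M-V/def2-TZVP//B3LYP-D3(BJ)/ma-def2-SVP (with p functions on hydrogen) in a conductor-like polarizable continuum model of acetonitrile.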